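Read the groups off the drawing of `C/[CH:4]=[C:8](\O)[CH:7](O)[NH2:2]>>C[CH:4]1[C:8](O)([NH2:2])[CH:7]1O`: C4 carries a methyl group and one hydrogen, C8 a hydroxyl group, and C7, next door to C8, a hydroxyl group, the amino group through N2 and one hydrogen. Sorted by what happens to the bonds, this step stands with steps that start from one molecule, from two public data sets, recomputed alike, in which likewise a carbon-carbon bond forms, a carbon-nitrogen bond forms, a carbon-nitrogen bond breaks and a carbon-carbon double bond becomes a single bond. The sorting looks at the changing bonds and at which of them share an atom, at nothing beyond in the molecule; the members hold up to 10 non-hydrogen atoms. For a synthetic chemist the starting material is an enol in an open chain of four carbons: its double bond runs between C4 and C8, and C8 is joined to C7, a carbon that holds both oxygen and nitrogen. The amino group moves from one carbon to its neighbour: C7-N2 breaks and C8-N2 forms. C7 takes up a new partner in C4: C7-C4 forms, and C4-C8 drops to a single bond. What is new in the product is a three-membered ring of C4, C7 and C8, with C8 now bearing both an amino and a hydroxyl group and C7 bearing its hydroxyl group and no nitrogen. In the calculation the reacting atoms form a ring of four atoms at the saddle point. Gas phase, electronic energies, barriers from the minimum at the reactant end of the path; the geometries come from B3LYP-D3(BJ)/def2-SVP. 76.7 kcal/mol at B3LYP/def2-SVP, 76.2 kcal/mol at B3LYP-D3(BJ)/def2-SVP: this step's barrier moves by -0.5 kcal/mol between the two. The class's own record, 182 steps computed alike: a median move of -0.7 kcal/mol, eight of ten from -1.8 kcal/mol to +0.2 kcal/mol: this step lies inside that span. Here the allowance outweighs the class's median move, -0.7 kcal/mol; what carries over to a next step computed alike is the barrier at B3LYP/def2-SVP plus the class's median, with an allowance of 1.1 kcal/mol, as an estimate of the barrier at B3LYP-D3(BJ)/def2-SVP: the sum lay that near in eight of ten or more of the steps counted. If nothing is added, this step's barrier at B3LYP/def2-SVP is 0.5 kcal/mol off the one at B3LYP-D3(BJ)/def2-SVP; with the median added the sum reads 76.0 kcal/mol and misses by 0.2 kcal/mol: within the allowance. This step belongs to the 182 steps counted.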